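Start with what you can read off the drawing, before any energy comes in. Here is the first reaction: `[CH2:7]=[NH+:1][CH2-:8].Fc1c(F)c(F)c([C:3]#[CH:6])c(F)c1F>>Fc1c(F)c(F)c([C:3]2=[CH:6][CH2:7][NH:1][CH2:8]2)c(F)c1F`. In `[CH2:7]=[NH+:1][CH2-:8]`, the two carbon ends, C7 and C8, both sit on N1. Its partner has a triple bond between C3 and C6. Which group sits where? The pentafluorophenyl ring stands on C3, and C6 carries only hydrogen. Now replace that ring with a difluoromethyl group on the same carbon, and leave everything else alone: `[CH2:7]=[NH+:1][CH2-:8].FC(F)[C:3]#[CH:6]>>FC(F)[C:3]1=[CH:6][CH2:7][NH:1][CH2:8]1`. Two bonds form, C7-C6 and C8-C3. C3 gains a bond, and the group we changed sits directly on that atom.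

What might you foresee from these structures alone? The forecaster reasoned that the barrier would depend on how low the empty orbital of the alkyne would lie and how well the group on C3 would stabilise charge at that carbon. The forecaster expected the difluoromethyl group to pull electrons through the sigma framework alone. The pentafluorophenyl ring should conjugate with the triple bond and offer a sink for charge at C3. The forecaster expected its five fluorines to reinforce both effects. The forecaster concluded that the pentafluorophenyl member would have the lower barrier by a moderate margin.

What follows is electronic energy at ωB97M-V/def2-TZVP on geometries from B3LYP-D3(BJ)/def2-SVP in the gas phase, with each barrier counted from the separated molecules, wherever nothing else is named. Now the order of the two barriers: the blind forecast that the pentafluorophenyl member would have the lower barrier does not hold: the barrier in electronic energy above the separated molecules at ωB97M-V/def2-TZVP//B3LYP-D3(BJ)/def2-SVP in the gas phase for the pentafluorophenyl member, -2.2 kcal/mol, is higher than that for the difluoromethyl member, -3.6 kcal/mol. The blind forecast of 2.5 kcal/mol for the gap by which the pentafluorophenyl member would lie below the other, both barriers taken in electronic energy above the separated molecules at ωB97M-V/def2-TZVP//B3LYP-D3(BJ)/def2-SVP in the gas phase, came out 3.9 kcal/mol too large. What does the change of group do, then? In the calculation, the barrier in electronic energy above the separated molecules at ωB97M-V/def2-TZVP//B3LYP-D3(BJ)/def2-SVP in the gas phase of the difluoromethyl member lies 1.4 kcal/mol below that of the pentafluorophenyl member.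

Let us open up the two transition states. The bond orders are of Wiberg's kind, in the IAO basis and the charges are IAO charges, at B3LYP-D3(BJ)/def2-SVP. In both members the reacting atoms form a ring of five atoms. You ask about C8-C3, the new bond at the substituted carbon, and then about C7-C6, the new bond at the other end of the alkyne. The two members are about the same in the share of its change in bond order that C7-C6 has made, the share of its change in bond order that C8-C3 has made, the charge on C7, the charge on C8 and the charge on C6, all at the transition state. Look inside one member: C7-C6 and C8-C3 are about equally far along at the transition state of the difluoromethyl member. And how far along the path do these saddle points lie? The transition state is early in both members.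

What about C3, the carbon that carries the group? The charge on C3 at the transition state of the difluoromethyl member, -0.10 e, is more negative than that at the transition state of the pentafluorophenyl member, -0.07 e.

Where does the step end? You can read the two ends off the drawings: `Fc1c(F)c(F)c([C:3]2=[CH:6][CH2:7][NH:1][CH2:8]2)c(F)c1F` and `FC(F)[C:3]1=[CH:6][CH2:7][NH:1][CH2:8]1`, each with a ring of five atoms, C3, C6, C7, N1 and C8, and the group on C3. For the energy of that step, the reaction energy in electronic energy between the separate, relaxed molecules of the two sides at ωB97M-V/def2-TZVP//B3LYP-D3(BJ)/def2-SVP in the gas phase for the difluoromethyl member, -93.6 kcal/mol, is lower than that for the pentafluorophenyl member, -88.8 kcal/mol.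

Take one more look at the two barriers: the barrier in electronic energy above the separated molecules at B3LYP-D3(BJ)/def2-SVP in the gas phase for the pentafluorophenyl member, -5.1 kcal/mol, and that for the difluoromethyl member, -5.6 kcal/mol, are about the same.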